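`[H]/N=C(\N[NH:8][CH3:9])[N:1](C)N`

Which bonds have to be made and broken here? Find C9-N1 and C9-N8 in the reaction as drawn: `[H]/N=C(\N[NH:8][CH3:9])[N:1](C)N>>[H]/N=C(\N[NH-:8])[N+:1](C)(N)[CH3:9]`. This step is classed by the bonds that change in it: a carbon-nitrogen bond forms and a carbon-nitrogen bond breaks; the other members are steps that start from one molecule, taken from two public data sets and computed anew, that share this pattern. Of a structure only the changing bonds, and which of them have an atom in common, decide on membership; 9 non-hydrogen atoms is the largest member's size.

What is the reactant? It is a single neutral molecule, an open chain with no ring, built round one central carbon that carries three nitrogens. One of the three is joined to that carbon by a double bond and bears one hydrogen. Another is N1, which bears a methyl group and an amino group. The third bears one hydrogen and is joined by a single bond to N8. And N8? It bears one hydrogen and the methyl carbon C9. You can see that N1 and N8 stand on two different arms of the central carbon.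

What has to happen at C9? C9-N8 breaks and C9-N1 forms in the same step, and C9 is the atom that both bonds share. What is new in the product? N1 now has four bonds, to two methyl groups, the amino group and the central carbon, and it bears a formal positive charge. N8 keeps one hydrogen and its neighbouring nitrogen, and it bears a formal negative charge. Both charges stand on one molecule, which is neutral overall.

Both barriers count from the minimum at the reactant end of the path, at B3LYP-D3(BJ)/def2-SVP, with geometries and harmonic frequencies of that level, as an ideal gas at 298.15 K and 1 atm; in this class one molecule passes through the saddle point. From electronic to Gibbs free energy a barrier adds three changes: zero-point energy, thermal enthalpy, and entropy times minus the temperature. This step has an electronic barrier of 86.6 kcal/mol; in free energy it stands at 85.6 kcal/mol: a correction of -1.0 kcal/mol. -1.8 kcal/mol is the median correction over 49 of the class's steps, and -3.2 kcal/mol to -1.0 kcal/mol holds four in five of them; the step told here lies at the upper end of that range. A margin of 1.4 kcal/mol around the electronic barrier less 1.8 kcal/mol took in at least four in five of these steps: keep it for a further step. For this step the median correction gives 84.8 kcal/mol, the computed barrier 85.6 kcal/mol: a gap of 0.8 kcal/mol, inside the margin.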